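How does this ring give up carbon monoxide, and how high is the barrier for `Brc1cccc([C:2]2=[CH:3][C:7](=[O:1])[C:8](=[O:10])[O:4]2)c1>>Brc1cccc([C:2]([CH:3]=[C:7]=[O:1])=[O:4])c1.[C-:8]#[O+:10]`?

Two bonds have to break, O4-C8 and C8-C7, and both of them sit on C8. No bond forms between atoms that were apart, so everything else in this reaction is a change of bond order among atoms already joined. Let us read that off the structures one atom at a time.

The starting material `[O:1]=[C:7]1[CH:3]=[C:2](c2cccc(Br)c2)[O:4][C:8]1=[O:10]` is a five-membered ring of C2, C3, C7, C8 and O4. C2 carries the meta-bromophenyl group and is joined to C3 by the ring's double bond. C3 carries the one hydrogen of the ring. C7 is a ketone carbon with its oxygen O1, and C8 next to it is a carbonyl carbon with its oxygen O10. O4 is the ring oxygen linking C8 back to C2, so C8, O10 and O4 make up an ester group inside the ring.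

Now take C8 out. It is held in the ring by exactly the two bonds we named, so it leaves with O10 as `[C-:8]#[O+:10]`, and the C8-O10 bond rises to a triple bond. O4 keeps only C2 as a partner, and the O4-C2 bond rises to a double bond, which makes C2 a ketone carbon. The C3-C2 bond drops to a single bond. C7 has lost a neighbour, and the C7-C3 bond rises to a double bond. O1 stays drawn with its double bond to C7, so C3, C7 and O1 form the chain of a ketene.

The ring has become the open chain `[O:1]=[C:7]=[CH:3][C:2](=[O:4])c1cccc(Br)c1`, a ketene joined through C3 to an aryl ketone. The hydrogen on C3 and the bromine stand where they stood. What remains to ask is the height of the saddle point between the ring and these two products.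

Energies are electronic, at B3LYP-D3(BJ)/def2-SVP; the barrier is counted from the minimum at the reactant end of the path; each number in a solvent rests on single points at the gas-phase geometries and is set against the gas phase; 0.5 kcal/mol or less counts as about the same. The calculation gives the loss of carbon monoxide from the ring a barrier of 28.0 kcal/mol in the gas phase. With the conductor-like model, acetonitrile raises the barrier by 3.4 kcal/mol; toluene raises it by 1.8 kcal/mol. With SMD, acetonitrile raises the barrier by 4.6 kcal/mol; toluene raises it by 2.9 kcal/mol. For acetonitrile SMD leaves the barrier 1.2 kcal/mol above the conductor-like model's, the larger of the two gaps between the models. By charge is meant the IAO charge. The labelled atoms are the ring atoms C2, C3, C7, C8 and O4 with the carbonyl oxygens O1 and O10, and at them O4-C8 and C8-C7 break, O4-C2 and C7-C3 rise to double bonds, C8-O10 rises to a triple bond, and C3-C2 drops to a single bond. At the transition state the labelled atoms bear about as much charge, signs aside, as at the reactant end of the path. Of every 100 steps computed alike whose labelled atoms bear about as much charge, signs aside, at the transition state, acetonitrile in the conductor-like model lowers the barrier in 51, leaves it about the same in 33 and raises it in 16: this step is one of the 16 with the higher barrier; in SMD acetonitrile raises this step's barrier.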